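`C[C:3](=[O:4])/[C:2](O)=[C:8](/C)N`

What happens in this step, and what can its barrier tell me about a next step of its kind?

Good question; begin with the drawing. The open-chain reactant carries a carbonyl group at C3, whose oxygen is O4, and C3 also bears a methyl group. Its neighbour C2 bears a hydroxyl group and is drawn with a double bond to C8, and C8 bears a methyl group and an amino group. The reaction as drawn, with labels on the reacting atoms, is `C[C:3](=[O:4])/[C:2](O)=[C:8](/C)N>>C[C:3]1=[C:2](O)[C:8](C)(N)[O:4]1`. The steps classed with this one are steps that start from one molecule, taken from a public data set and computed anew; they share one pattern of bonds with it: a carbon-oxygen bond forms, a carbon-carbon single bond becomes a double bond, a carbon-carbon double bond becomes a single bond and a carbon-oxygen double bond becomes a single bond. Membership goes by the changing bonds and by which of them share an atom, not by what else the molecule bears; the largest member has 9 non-hydrogen atoms.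

Now put labels on those changes. In the reactant, O4 and C8 stand at the two ends of the chain O4, C3, C2, C8, with no bond between them. The new bond C8-O4 forms between these two ends. C2-C8 drops to a single bond, C2-C3 rises to a double bond, and C3-O4 drops to a single bond. What is new in the product is a four-membered ring of O4, C3, C2 and C8: C8 now bears O4 beside its methyl and amino groups, with four single bonds, O4 now bears two carbons, and C2 and C3 hold the ring's double bond.

Counted from the minimum at the reactant end of the path: electronic energies, gas phase, geometries from B3LYP-D3(BJ)/def2-SVP throughout. 48.9 kcal/mol at B3LYP/def2-SVP, 48.8 kcal/mol at B3LYP-D3(BJ)/def2-SVP: this step's barrier moves by -0.1 kcal/mol between the two. Its class, 123 steps computed alike, has a median of +0.3 kcal/mol for that change, with eight of ten from -0.2 kcal/mol to +0.7 kcal/mol: this step lies inside that span. A small median move, +0.3 kcal/mol: the allowance is what to mind; for a next step of this class computed alike, add the class's median to its barrier at B3LYP/def2-SVP and allow 0.5 kcal/mol either way for the barrier at B3LYP-D3(BJ)/def2-SVP: in the class itself that held for eight of ten or more of the steps. This step's own barriers, 48.9 kcal/mol at B3LYP/def2-SVP and 48.8 kcal/mol at B3LYP-D3(BJ)/def2-SVP, differ by 0.1 kcal/mol; the sum with the median, 49.2 kcal/mol, is 0.4 kcal/mol off, within the allowance; for this one step adding the median widens the miss. The 123 steps counted include this step.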